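Question: which bonds have to be made and broken in `C=[C:9](N[C:5](N)=[C:8](C)C)[NH2:2]>>C=[C:9]1N[C:5]1(N)[C:8](C)(C)[NH2:2]`, what is the barrier of this step at two levels of theory, where does the change between those two barriers stand among the steps of its class, and what is to be allowed for on a next step of that class?

A class here gathers steps in which the same bonds change; in this step a carbon-carbon bond forms, a carbon-nitrogen bond forms, a carbon-nitrogen bond breaks and a carbon-carbon double bond becomes a single bond; its fellow members are steps that start from one molecule, from two public data sets, recomputed here. The sorting looks at the changing bonds and at which of them share an atom, at nothing beyond in the molecule; the members hold up to 10 non-hydrogen atoms.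

C5-C9 and C8-N2 have to be made, C9-N2 has to be broken, and C5-C8 drops to a single bond. The reactant is an open chain with no ring, in which a secondary nitrogen bridges C9 and C5. C9 carries a methylene end by a double bond and the amino nitrogen N2 by a single bond. C5 carries a second amino group and is double-bonded to C8, which carries two methyl groups. At the saddle point the reacting atoms C5, C8, N2 and C9 form a ring of four atoms. The product has a new ring of three atoms, made up of C5, C9 and the bridging nitrogen. C5 is now a saturated ring carbon bearing the second amino group and C8. C9, now free of N2, is a ring carbon with the methylene end. C8 is a saturated carbon bearing N2 as its amino group beside the two methyl groups.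

The geometries come from B3LYP-D3(BJ)/def2-SVP; the barriers, electronic energies in the gas phase, count from the minimum at the reactant end of the path. At M06-2X/def2-TZVP this step's barrier is 86.8 kcal/mol, at ωB97M-V/def2-TZVP 85.8 kcal/mol: a move by -1.0 kcal/mol. Its class, 182 steps computed alike, has a median of -1.1 kcal/mol for that change, with eight of ten from -2.2 kcal/mol to -0.2 kcal/mol: this step lies inside that span. The rule to carry over to a next step of this class computed alike: barrier at M06-2X/def2-TZVP plus the class's median gives the barrier at ωB97M-V/def2-TZVP, within 1.1 kcal/mol for eight of ten or more of the steps counted. On this step itself the barrier at M06-2X/def2-TZVP lies 1.0 kcal/mol from the one at ωB97M-V/def2-TZVP; the median added brings it to 85.7 kcal/mol, 0.1 kcal/mol away: within the allowance. This step is one of the 182 steps counted.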